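`C/[CH:8]=[CH:4]/[CH2:2][Si:3](F)(F)F>>C[C@H:8]([CH:4]=[CH2:2])[Si:3](F)(F)F`

`C[Si](C)(C)/[CH:8]=[CH:4]/[CH2:2][Si:3](F)(F)F>>C[Si](C)(C)[C@H:8]([CH:4]=[CH2:2])[Si:3](F)(F)F`

Read from left to right, both reactions drawn here are of one class: each is a 1,3-silyl shift of an allylsilane.

The single change between the two structures is the group on C8: a methyl group in the methyl member, a trimethylsilyl group in the trimethylsilyl member. Everything else in the two reactants is drawn alike. Each reactant is an allylsilane built on the three-carbon chain C2, C4, C8. C2 is a methylene carbon bearing the trifluorosilyl group through Si3, C4 is an alkene carbon with one hydrogen, and C8 is the other alkene carbon, with one hydrogen and the varied group. In both reactions Si3-C8 forms and Si3-C2 breaks, while C4-C8 drops to a single bond and C2-C4 rises to a double bond. The changed group sits directly on C8, an atom that gains a bond, the one to Si3. In the trimethylsilyl member this places a second silicon atom, carrying three methyl groups, on C8. The products are again allylsilanes. Each has a terminal alkene with C2 as its methylene end, joined through C4 to C8. In each product C8 carries hydrogen, the varied group, the trifluorosilyl group and C4, four different substituents that make it a stereocentre.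

The numbers compared are barriers at B3LYP-D3(BJ)/def2-SVP in the gas phase; a gap is called only where it is larger than 1.0 kcal/mol; both kinds of energy are computed on one set of geometries, optimised at B3LYP-D3(BJ)/def2-SVP, with the harmonic frequencies from there; the two barriers have the same kind of zero: the reactant at its lowest located minimum; a free energy here means 298.15 K and an ideal gas at 1 atm for every molecule. The methyl member's barrier stands at 47.1 kcal/mol and the trimethylsilyl member's at 42.2 kcal/mol in electronic energy; the trimethylsilyl member's is the lower by 4.9 kcal/mol. In free energy the barrier is 48.3 kcal/mol for the methyl member and 44.1 kcal/mol for the trimethylsilyl member; the trimethylsilyl member's is the lower by 4.2 kcal/mol. Between electronic energy and free energy the two barriers move by +1.2 kcal/mol (the methyl member) and +1.9 kcal/mol (the trimethylsilyl member): the gap (the trimethylsilyl member's barrier less the methyl member's) goes from -4.9 kcal/mol to -4.2 kcal/mol and so moves by 0.7 kcal/mol. With 245 pairs of 186 reactions of this class counted, by size, the median move is 0.4 kcal/mol for a barrier and 0.3 kcal/mol for a gap, and eight gaps of ten move by 0.6 kcal/mol or less; counted over the 158 pairs whose gap is called in electronic energy: the same order in free energy in 145, the other order in none, too close to call in 13; the count takes in this pair too. With a further pair of the class in view, the gap in free energy is usually found within 0.6 kcal/mol of the gap in electronic energy; a barrier by itself moves by 0.4 kcal/mol in the median, more than a gap (0.3 kcal/mol) but less than twice as far; the 0.6 kcal/mol comes from the spread of the gaps' moves and says nothing of the error of the harmonic treatment. Worked on this pair: a move of 0.7 kcal/mol, beyond the allowance of 0.6 kcal/mol; the trimethylsilyl member has the lower barrier in electronic energy and in free energy alike: the order holds.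

How often such an estimate holds was counted on some computed cases of the class; for further cases it may hold less often.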